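Which bonds change in the step `c1(-c2oc3ccccc3c2)nc(sc1)C1CCN(CC(N(C[CH:5]=[CH2:8])c2[c:6]cnc(c2Cl)CC)=O)CC1>>c1(oc2c(c1)cccc2)-c1csc(n1)C1CCN(CC(=O)N2C[CH:5][CH2:8][c:6]3cnc(CC)c(c32)Cl)CC1`, how far have they changed at the saddle point, and how high is its barrier?

C8-C6 has to form, and C8-C5 falls to a single bond; as drawn, no bond breaks. The drawing shows a closure of a six-membered ring by an aryl radical onto an allyl group.

In the reactant, C6 is the radical centre of the pyridine ring and carries no hydrogen. One neighbour of C6 is a ring carbon with a hydrogen; the other is the ring carbon that bears the amide nitrogen, and the next ring carbon along bears the chlorine. The allyl group is attached to that same nitrogen: a methylene group links it to C5, which has one hydrogen, and C8 is the terminal methylene carbon. The nitrogen also carries a carbonyl group whose side chain holds a piperidine, a thiazole and a benzofuran; none of these atoms is among the reacting ones. In the product, C6 and C8 are bonded and C5 is the radical centre.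

How long is the forming bond at the transition state, and what has become of C8-C5 there? The saddle point shows a C8-C6 length of 2.33 Å at the saddle point, and beside it C8-C5 at 1.34 Å at the saddle. For comparison, the two other structures give a C8-C5 length of 1.32 Å at the reactant end and C8-C5 at 1.49 Å at the product end of the path. The other bond appears as C8-C6 at 1.51 Å at the product end.

How high is the barrier, and where does the step finish? For the energies, counting starts at the reactant-side minimum, in gas-phase free energy (low modes treated after Grimme, at 298 K and 1 atm). OrbMol v2 (a neural network potential) provided the energies and structures. The calculation returns a barrier that comes to 4.7 kcal/mol. The step comes out with a -39.9 kcal/mol reaction energy between the path's two minima. The barrier belongs to one initial conformer. The potential approximates ωB97M-V in def2-TZVPD.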